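Notes to self on the ketene case. The forecaster could see the two drawn molecules, the product, the list of bonds that change, and the level and medium asked for. It could see no energy, no length and no bond order from the calculation. The whole step is `CC[C:4](C)=[C:3]=O.C[C:2]1=[CH:7]C1>>CC[C@:4]1(C)[C:3](=O)[C@H:7]2C[C@@:2]12C`. For the names, partner A is `CC[C:4](C)=[C:3]=O`, which bears C3 and C4, and partner B is `C[C:2]1=[CH:7]C1`, which bears C2 and C7. As drawn, C3 is the carbonyl carbon of the cumulated system and C4 carries an ethyl and a methyl group. C2 carries the methyl group of the three-membered ring and C7 carries a hydrogen. C4-C2 forms and C3-C7 forms, so a four-membered ring closes, fused onto the three-membered one.

How the forecast went. The forecaster reasoned that the carbonyl carbon is the electrophilic end of the ketene and that the ring double bond would hand over its electrons easily. It reasoned that the attacking ring carbon should be the one with the hydrogen, since the positive character would then build up on the carbon with the methyl group. The bond at the carbonyl carbon was therefore expected to be fairly developed at the saddle point, while the other new bond was expected to be only at its start. For the barrier, the forecaster thought that the two alkyl groups on the ketene should push it up. It thought that the reactivity of the small ring should pull it down, and it expected a middling value on balance. With one bond long, the other partial and the ketene still close to linear, the saddle point should sit early on the path.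

Now the computed geometry, bond by bond. The optimised saddle point has C4-C2 at 3.13 Å at the transition state. On this distance, the forecast of 2.75 Å for C4-C2 was 0.38 Å too short. The other new bond shows up as C3-C7 at 1.85 Å. The forecast of 2.15 Å for C3-C7 was 0.30 Å too long. For reference at the far end, the ring closes with C4-C2 at 1.56 Å at the product end of the path and C3-C7 at 1.50 Å.

Next question: how far has each bond come? A convention to fix beforehand: charges are IAO charges and bond orders are Wiberg bond orders in the IAO basis, at B3LYP-D3(BJ)/def2-SVP. By that yardstick C4-C2 stands at 12% of its change in bond order at the transition state, and C3-C7 stands at 47% of its change in bond order. The two bonds that give up order stand as C4-C3 with a bond order of 1.52 and C7-C2 with a bond order of 1.39. Averaging over the new bonds, on average the two forming bonds stand at 29% of their change in bond order. Regarding where the saddle point lies, the blind forecast that the transition state would be early holds: the saddle point is early. About the course of the path, the path runs in two stages through a single transition state, with no minimum between them. Electron flow between the molecules: partner A has taken up 0.25 e of charge at the transition state.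

Energies come at the end of these notes. Convention: what follows is electronic energy at ωB97M-V/def2-TZVP on geometries from B3LYP-D3(BJ)/def2-SVP in the gas phase wherever nothing else is named, with each barrier counted from the separated molecules. The product side is reached with a -54.7 kcal/mol reaction energy in electronic energy between the separate, relaxed molecules of the two sides at ωB97M-V/def2-TZVP//B3LYP-D3(BJ)/def2-SVP in the gas phase. The climb to the saddle point is a barrier in electronic energy above the separated molecules at ωB97M-V/def2-TZVP//B3LYP-D3(BJ)/def2-SVP in the gas phase that comes to 24.1 kcal/mol. As to that height, the blind forecast of 17.0 kcal/mol for the barrier in electronic energy above the separated molecules at ωB97M-V/def2-TZVP//B3LYP-D3(BJ)/def2-SVP in the gas phase was 7.1 kcal/mol too low.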